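`CC(=O)[C:1]1=[CH:3][C@H:7](C)[S:6](=O)(=O)[CH2:2]1`

C1 carries an acetyl group, attached through its carbonyl carbon, and C7 carries a methyl group and one hydrogen. C3 has one hydrogen and no other group, C2 is a methylene with two hydrogens, and S6 holds two oxygens, each doubly bonded as drawn. The reactant, `CC(=O)C1=C[C@H](C)S(=O)(=O)C1`, is a ketone built on a five-membered ring of four carbons and one sulfur. With labels it reads `CC(=O)[C:1]1=[CH:3][C@H:7](C)[S:6](=O)(=O)[CH2:2]1`. Going round the ring: C1, C3, C7, S6, C2, and back to C1. C1 and C3 are the two alkene carbons, so the acetyl group stands directly on the ring double bond. C7 and C2 are the two saturated ring carbons, and S6 lies between them. The methyl group stands on C7, the saturated carbon next to C3. C7 is the one stereocentre drawn, with sulfur, C3, methyl and hydrogen around it.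

The whole step as drawn: `CC(=O)[C:1]1=[CH:3][C@H:7](C)[S:6](=O)(=O)[CH2:2]1>>CC(=O)[C:1](/[CH:3]=[CH:7]/C)=[CH2:2].O=[S:6]=O`. C7-S6 breaks and C2-S6 breaks, and S6 leaves with both its oxygens as sulfur dioxide, `O=S=O`. No new bond joins atoms that were apart in the reactant. The four carbons stay connected in the chain C2, C1, C3, C7, and the bonds along it change order in the same step: C7-C3 rises to a double bond, C1-C2 rises to a double bond, and C3-C1 drops to a single bond. The product is the open-chain ketone `C=C(/C=C/C)C(C)=O`, labelled `CC(=O)[C:1](/[CH:3]=[CH:7]/C)=[CH2:2]`. C2 is now a terminal methylene on C1. C7 is now a double-bond carbon with its methyl group and one hydrogen, and C1 and the methyl group stand trans across that double bond as drawn. The acetyl group stays on C1, an inner carbon of the chain.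

This reaction's class has a card, which rests on 36 reactions of our own computing; each is, as drawn, a cheletropic loss of sulfur dioxide from a 3-sulfolene to a diene, and has a path that joins its two ends; all of them are computed here along the path that forms the new stereogenic double bond in the (E) form, start from a 3-sulfolene with groups at position 2 or 5 and at position 3 or 4, and vary in the group on a double-bond carbon of 3-sulfolene, with a fixed methyl group on the saturated ring carbon on the far side of the double bond. A barrier counts from the minimum at the reactant end of the path; all energies are electronic, at ωB97M-V/def2-TZVP//B3LYP-D3(BJ)/def2-SVP in the gas phase. On the card the middle eight tenths of the barriers run from 31.3 kcal/mol to 33.3 kcal/mol, around a median of 32.4 kcal/mol. How far such an estimate carries, the members show: left out in turn and given the median of the others, they are missed by 0.7 kcal/mol on the mean; for 97% of them the estimate lies within two kcal/mol. Made without this reaction, the estimate is 32.5 kcal/mol. Calculated, the barrier is 31.3 kcal/mol. Among the card's barriers this one lies at the lower edge of the span that holds eight of ten. The estimate is 1.2 kcal/mol too high; this miss is about as large as the card's mean error, 0.7 kcal/mol. At the saddle point, for C7-S6 eight of ten of the card's reactions have 2.42 Å to 2.48 Å, the card estimates 2.45 Å, and the calculation gives 2.47 Å; for C2-S6 eight of ten of the card's reactions have 2.10 Å to 2.20 Å, the card estimates 2.14 Å, and the calculation gives 2.14 Å. By how far its bonds have changed, this is a central transition state.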